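On the reactant side stand a five-membered ring of four carbons and one oxygen that carries a bromine, and an open chain with a methyl group, a carbon-carbon double bond and an aldehyde carbon whose oxygen holds a trifluoroborate group.

`Br[c:3]1[cH:4][cH:8]o[cH:6]1.C/[CH:2]=[CH:7]/C=[O+]\[B-](F)(F)F>>C[C@@H:2]1[C@H:6]2O[C@H:8]([CH:4]=[C:3]2Br)[C@H:7]1/C=[O+]\[B-](F)(F)F`

C8-C7 forms and C6-C2 forms, each joining a ring carbon beside the oxygen to one carbon of the chain's double bond.

Partner A is `Br[c:3]1[cH:4][cH:8]o[cH:6]1`, which bears C3, C4, C6 and C8, and partner B is `C/[CH:2]=[CH:7]/C=[O+]\[B-](F)(F)F`, which bears C2 and C7. For these two molecules, at the reactant end of the path the two partners lie side by side in one complex.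

Reactant end of the path, transition state, product end: in that order, the Wiberg orders (IAO basis, at B3LYP-D3(BJ)/def2-SVP) of the bonds that change: C8-C7 0.01, 0.13, 0.86; C6-C2 0.02, 0.58, 0.94; C4-C3 1.24, 1.49, 1.84; C8-C4 1.63, 1.36, 0.99; C3-C6 1.58, 1.19, 0.98; C7-C2 1.71, 1.26, 0.97.

C6 is the ring carbon between the oxygen and the bromine-bearing C3, and C2 is the chain carbon that carries the methyl group. C8 is the ring carbon on the other side of the oxygen, and C7 is the chain carbon next to the aldehyde carbon. In the calculation, of the bonds that form or break, C6-C2, which forms, has come furthest at the transition state, 62% of its change in bond order, and C8-C7, which forms, least, 14%.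

Both molecules change shape as the six reacting atoms come into one ring, and to reach its shape at the transition state partner B needs 20.3 kcal/mol of electronic energy and partner A 16.3 kcal/mol at B3LYP-D3(BJ)/def2-SVP in the gas phase: the larger part of the distortion is partner B's. Against this distortion the calculation sets an electronic interaction energy of -33.1 kcal/mol between the two distorted partners at the transition state at B3LYP-D3(BJ)/def2-SVP in the gas phase.

Again reactant end, transition state, product end of the path: the labelled atoms' IAO charges, at B3LYP-D3(BJ)/def2-SVP, in e: C8 0.03, 0.14, 0.11; C4 -0.21, -0.16, -0.16; C3 -0.13, -0.07, -0.09; C6 0.00, 0.04, 0.08; C7 -0.20, -0.23, -0.18; C2 -0.01, -0.07, -0.10.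

C8 has the ring oxygen and C4 as its neighbours in the drawing, and on the way to the transition state C8 has become more positive by 0.11 e: the largest such shift among the labelled atoms.

Of the whole shift in charge on the labelled atoms the larger part lies before the transition state.

Reactant end of the path, transition state, product end: in that order, the sum of the Wiberg orders of the changing bonds that end at one atom: C8 (C8-C7 and C8-C4): 1.64, 1.49, 1.85, the transition state's the lowest of the three.

For the exo approach of the bromine-bearing ring to the boron-bound chain the computed result is a barrier of 9.7 kcal/mol in electronic energy above the separated molecules at ωB97M-V/def2-TZVP//B3LYP-D3(BJ)/def2-SVP in the gas phase.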